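Looking at `C=[C:1](N)[CH2:8]/[C:2](C)=[N:7]/C>>C=[C:1](N)[N:7](C)[C:2](C)=[CH2:8]`, which bonds change in this step, and what barrier does it have?

Two bonds have to be dealt with: C1-N7 has to be made, and C8-C1 has to be broken. The steps of its class are taken from two public data sets and computed anew: those in which the same pattern of bonds between the same elements forms, breaks and changes in order.

Take the reactant atom by atom. It is an open chain, with no ring anywhere in it. C1 carries three things: an amino group, a methylene group joined to it by a double bond, and C8. C8 is a methylene carbon with two hydrogens, and it is the link between C1 and C2. C2 carries a methyl group and is joined by a double bond to N7, and N7 carries a methyl group of its own. The molecule therefore holds two double bonds, with C8 between the units that contain them. The carbon-nitrogen double bond makes one end an imine, and the amino group on the carbon-carbon double bond makes the other end an enamine.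

Now the changes. C8-C1 breaks and C1-N7 forms, so the unit made up of C1, its amino group and its methylene group passes from C8 to N7. C8 and N7 both stand on C2, so this unit travels from one neighbour of C2 to the other. Two further bonds change in the same step: C8-C2 rises to a double bond, and C2-N7 drops to a single bond. At the saddle point the reacting atoms C1, C8, C2 and N7 form a ring of four atoms.

In the product, N7 is a tertiary amine nitrogen bearing its methyl group, C1 and C2, and C8 is a terminal methylene group on its new double bond to C2.

Gas phase, electronic energies, barriers from the minimum at the reactant end of the path; the geometries come from B3LYP-D3(BJ)/def2-SVP. From B3LYP/def2-SVP to B3LYP-D3(BJ)/def2-SVP this step's barrier goes from 67.3 kcal/mol to 66.5 kcal/mol: by -0.8 kcal/mol. Over 282 steps of the class, computed alike, that change has a median of -0.1 kcal/mol; its middle eight tenths run from -0.8 kcal/mol to +0.5 kcal/mol: this step lies at the lower edge of that span. A small median move, -0.1 kcal/mol: what counts on a next step of this class computed alike is the allowance, 0.7 kcal/mol around the barrier at B3LYP/def2-SVP with the median added: it held in eight of ten or more of these steps. This step's own sum, 67.2 kcal/mol, misses its barrier at B3LYP-D3(BJ)/def2-SVP by 0.7 kcal/mol: within the allowance; without the median added the miss is 0.8 kcal/mol; this step is one of the 282 steps counted.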